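`[CoH:5]<-1(<-[CH:3]([C@@H](c2ccc(cc2OC)OC)/C=C/c2ccc(Cl)cc2Cl)=[CH2:1]1)(<-[C-:2]#[O+])(<-[C-]#[O+])<-[C-:4]#[O+]`

The organic partner is a terminal alkene held side-on through C1 and C3 by Co5; C3 bears a stereogenic carbon carrying a dimethoxyphenyl ring and an alkenyl arm that ends in a dichlorophenyl ring. The step is drawn here: `[CoH:5]<-1(<-[CH:3]([C@@H](c2ccc(cc2OC)OC)/C=C/c2ccc(Cl)cc2Cl)=[CH2:1]1)(<-[C-:2]#[O+])(<-[C-]#[O+])<-[C-:4]#[O+]>>[Co:5](<-[C-:4]#[O+])([CH2:1][CH2:3][C@@H](c1ccc(OC)cc1OC)/C=C/c1ccc(Cl)cc1Cl)(<-[C-:2]#[O+])<-[C-]#[O+]`

The step is an insertion of an alkene into a cobalt-hydrogen bond that gives the linear alkyl. The ligands of Co5 at the start include three carbon monoxide ligands. The source of the energies and coordinates is OrbMol v2, which is a neural network potential; OrbMol v2 was fitted to ωB97M-V/def2-TZVPD, and a small network taught at this level on like steps corrected energies and geometries alike. At the start the alkene is already lined up with the bond from Co5 to H5. On Co5, C2 starts opposite H5, and at the end it stands beside H5. C3-H5 forms while Co5-H5 and Co5-C3 turn into an agostic contact.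

The forecaster was given the structures, the type of step, the method and a remark on the start, and no number. The forecaster judged that the carbon monoxide ligands, as strong acceptors, left H5 weakly held and fairly acidic, and left the metal poor enough in electrons to welcome the agostic contact to come. It reasoned that C2, opposite H5, had already loosened the bond from Co5 to H5, and that the alignment of the alkene called for little reorganisation, which pointed to a small barrier. It expected H5 to travel to the substituted carbon C3 while C1 stayed on cobalt as the unhindered terminal alkyl carbon, with the branched substituent at C3 slowing delivery a little and the weaker hold on this alkene, compared with ethene, offsetting part of that. It judged the final form formally unsaturated yet held together by a strong agostic contact from C3-H5, or perhaps by a weak contact from a nearby electron-rich group. It reasoned that trading a metal-hydrogen bond and an alkene pi bond for a carbon-hydrogen bond and a metal-carbon bond made the step modestly downhill. At the top of the barrier it expected H5 to stay near the metal, with Co5-H5 stretched only slightly and C3-H5 still long, as in an early, slightly exothermic transition state.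

Gas-phase electronic energy is meant, counted from the starting form. The calculation gave a 1.2 kcal/mol barrier. One starting conformer stands behind the barrier. For the barrier the forecast came to 5.0 kcal/mol, 3.8 kcal/mol too high. Counted from the start, the final form is 8.4 kcal/mol lower, and the final form faces a return barrier of 9.6 kcal/mol. The guess of -5.0 kcal/mol for the end minus the start lay 3.4 kcal/mol too high.

C3-H5 runs from 1.66 Å at the top of the barrier to 1.17 Å in the final form. On C3-H5 at the saddle the forecaster said 1.70 Å, which is 0.04 Å too long. Co5-H5 goes from 1.47 Å in the starting form to 1.50 Å at the top of the barrier and to 1.74 Å in the final form. The guess for Co5-H5 at the saddle, 1.52 Å, ended up 0.02 Å too long. In the starting form Co5-C3 is 2.25 Å, at the top of the barrier 2.16 Å, in the final form 2.24 Å. At the end H5 and C3 are held by Co5 in an agostic contact, which the drawing does not show. In the starting form C3-C1 is 1.37 Å, at the top of the barrier 1.40 Å, in the final form 1.50 Å. Co5-C1 moves from 2.08 Å at the top of the barrier to 1.96 Å in the final form. Co5-C4 is 1.77 Å in the starting form, 1.80 Å at the top of the barrier and 1.80 Å in the final form. The angle C1-Co5-H5 measures 88° at the top of the barrier, and the angle Co5-H5-C3 is 86° at the top of the barrier.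

Forms with the ligands rearranged were not computed, and no other reactive group of the molecule was examined. All three points were computed as singlets. The electronic energies include no zero-point energy, and a hydrogen moves in this step. In one direction, forward or back, the barrier is near the error of the method. The calculation did not choose which carbon ends on cobalt; the drawing set it.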